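`COC(=O)[C:5](S(C)(=O)=O)=[N+:1]=[N-:8].CC(=O)[C:4]#[CH:7]`

Two bonds have to be made here, C5-C7 and N8-C4, and as drawn none has to be broken. Let us put the step on the board: `COC(=O)[C:5](S(C)(=O)=O)=[N+:1]=[N-:8].CC(=O)[C:4]#[CH:7]>>COC(=O)[C@:5]1(S(C)(=O)=O)[N:1]=[N:8][C:4](C(C)=O)=[CH:7]1`. As drawn, from left to right, this step is a 1,3-dipolar cycloaddition of a diazo compound to an alkyne.

Now we read the drawing slowly. On the left, C5 is the diazo carbon. It carries the methyl ester group and the methylsulfonyl group, and it is joined to N1, which is joined in turn to the end nitrogen N8. In the other partner, C7 is the alkyne carbon that bears the hydrogen, and C4 is the alkyne carbon that bears the acetyl group. Joining C5 to C7 and N8 to C4 closes a ring of five atoms in the product, with C5, N1, N8, C4 and C7 in sequence around it. In the same step C5-N1 drops to a single bond and C7-C4 drops to a double bond. N1-N8 is drawn double on both sides of the arrow. In the product C5 holds four single bonds: to the ester group, to the sulfonyl group, to N1 and to C7.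

We fix our terms at the board. For all that comes, energies are given in electronic energy at B3LYP-D3(BJ)/def2-SVP in the gas phase, unless something else is named, and a barrier is counted from the complex of the two partners. By bond order is meant the Wiberg bond order in the IAO basis.

Our eyes go to the gap between C5 and C7 and to the gap between N8 and C4. 1% into the stretch of the path in which the bonds change, the electronic energy at B3LYP-D3(BJ)/def2-SVP in the gas phase stands at 9.1 kcal/mol above the complex of the two partners; C5-C7 is 2.48 Å long (bond order 0.08), N8-C4 is 2.75 Å long (0.04).

How high is the pass between the two ends? The calculation finds a 16.9 kcal/mol barrier in electronic energy above the complex of the two partners at B3LYP-D3(BJ)/def2-SVP in the gas phase. Next to it stands a 20.4 kcal/mol barrier in electronic energy above the complex of the two partners at ωB97M-V/def2-TZVP//B3LYP-D3(BJ)/def2-SVP in the gas phase.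

Where does the transition state lie along the stretch? The transition state comes at 31% of the stretch of the path in which the bonds change. And how do we judge its position? Judged by how far the bond changes have come, the transition state is early.

How many stages does the path run through? The path runs in one stage.

Do the two new bonds change together or one after the other? Along the path N8-C4 lags behind C5-C7. At the transition state itself, which of the two has come further? At the transition state, C5-C7 is further along than N8-C4. And at what points of the stretch does each bond pass its midpoint? C5-C7 reaches half of its change at 38% of the stretch of the path in which the bonds change, and N8-C4 reaches half of its change at 63% of that stretch.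

We turn back to C5 with C7 and N8 with C4, now at the other edge of the stretch. 100% into the stretch of the path in which the bonds change, the electronic energy at B3LYP-D3(BJ)/def2-SVP in the gas phase stands at 30.9 kcal/mol below the complex of the two partners; C5-C7 is 1.51 Å long (bond order 1.01), N8-C4 is 1.51 Å long (1.01). At 100% of that stretch the path is not yet at its end: the energy there lies 12.4 kcal/mol above the minimum at the product end of the path. The step has a reaction energy of -43.3 kcal/mol in electronic energy between the minima at the two ends of the path at B3LYP-D3(BJ)/def2-SVP in the gas phase.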